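In `C[C:8]([CH3:9])=[N:2][CH2:4]N` the imine nitrogen N2 is double-bonded to C8 and single-bonded to the methylene carbon C4. C8 carries two methyl groups, one of them C9 with the hydrogen H9. C4 carries an amino group and the hydrogen H4. The labelled reaction is `C[C:8](=[N:2][CH2:4]N)[CH3:9]>>C[C:8](/[N:2]=[CH:4]\N)=[CH2:9].[H][H]`. Two bonds to hydrogen break, C9-H9 and C4-H4, and one bond forms, H4-H9, which releases `[H][H]`. Along the carbon and nitrogen chain the double bond is redrawn. C9-C8 rises to a double bond. C8-N2 drops to a single bond. C4-N2 rises to a double bond. What remains is `[CH2:9]=[C:8](C)/[N:2]=[CH:4]\N`, in which the amino group stands on a doubly bonded carbon and the other methyl group of C8 is untouched. At the saddle point the reacting atoms H4, C4, N2, C8, C9 and H9 form a ring of six atoms. The saddle point and the minima on both sides were optimised at B3LYP-D3(BJ)/def2-SVP in the gas phase; all other levels are single points on those geometries. How high is the barrier for expelling the two hydrogens across this ring, and how far does the number differ between the levels? The convention comes before any energy: barriers are counted from the minimum at the reactant end of the path; unless something else is named they are given in electronic energy, in the gas phase, at B3LYP-D3(BJ)/def2-SVP. The geometry's own level contains a dispersion term, and its part can be stated separately: at B3LYP-D3(BJ)/def2-SVP, in electronic energy, the D3(BJ) dispersion term lowers the barrier, counted from the minimum at the reactant end of the path, by 2.3 kcal/mol. Next comes the first of the two levels with the triple-zeta basis set: in electronic energy in the gas phase, the change from B3LYP-D3(BJ)/def2-SVP to M06-2X/def2-TZVP//B3LYP-D3(BJ)/def2-SVP raises the barrier, counted from the minimum at the reactant end of the path, by 7.5 kcal/mol. For the second of them, in electronic energy in the gas phase, the change from B3LYP-D3(BJ)/def2-SVP to ωB97M-V/def2-TZVP//B3LYP-D3(BJ)/def2-SVP raises the barrier, counted from the minimum at the reactant end of the path, by 7.7 kcal/mol. The barriers themselves stand in the same order of levels: with the saddle point and the minima on both sides kept as optimised at B3LYP-D3(BJ)/def2-SVP, the barrier in electronic energy above the minimum at the reactant end of the path in the gas phase comes to 54.8 kcal/mol at B3LYP-D3(BJ)/def2-SVP, 57.1 kcal/mol at B3LYP/def2-SVP, 62.3 kcal/mol at M06-2X/def2-TZVP and 62.5 kcal/mol at ωB97M-V/def2-TZVP.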